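`C1CC1[N+:2](=[CH2:3])[O-:4].CC[C:8](C)=[CH2:1]`

How does the barrier of this cycloaddition change when the group on N2 changes, and what else changes from member to member?

Let us begin with the groups on the reacting atoms, reading them off the cyclopropyl member as drawn: `C1CC1[N+:2](=[CH2:3])[O-:4].CC[C:8](C)=[CH2:1]>>CC[C@:8]1(C)[O:4][N:2](C2CC2)[CH2:3][CH2:1]1`. On one side stands the dipole. N2 carries a formal positive charge and sits between C3 and O4. C3 is a bare methylene end, double-bonded to N2, and O4 carries a formal negative charge. N2 also bears the cyclopropyl ring. On the other side stands the alkene `[CH2:1]=[C:8](C)CC`. Its C1 is a methylene end, and its C8 bears a methyl and an ethyl group.

Two bonds form in this reaction: C3-C1 and O4-C8. The reacting atoms form a ring of five atoms. C1-C8 drops to a single bond, and C3-N2 drops to a single bond.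

All four members share this alkene and this ring closure. Only the group on N2 differs. Compare the other three dipoles: `[CH2:3]=[N+:2]([O-:4])CC` for the ethyl member, `[CH2:3]=[N+:2]([O-:4])CC(=O)OC` for the (methoxycarbonyl)methyl member and `C=CC[N+:2](=[CH2:3])[O-:4]` for the allyl member. The group sits on the middle atom of the dipole, one bond from C3 and one bond from O4. In these three dipoles the atom on N2 is a methylene carbon, and what differs is what that carbon carries: a methyl group in ethyl, a carbon-carbon double bond in allyl, an ester group in (methoxycarbonyl)methyl. In the cyclopropyl member the atom on N2 is a ring carbon, joined to two other ring carbons.

What might one expect from these structures alone? The forecaster reasoned that the alkene would donate into the empty orbital of the dipole. It expected that anything lowering that orbital would speed the reaction. It reasoned that the ester group would pull electron density through the intervening methylene and that its flexible arm would hold the alkene by dispersion. The forecaster expected that the (methoxycarbonyl)methyl member would have the lowest barrier. It thought that the allyl group would withdraw weakly and that its flat end would pack well. The forecaster judged that the allyl member would come next and somewhat below the ethyl member. It assumed that ethyl would serve as a plain reference. It reasoned that cyclopropyl would donate strongly into the dipole system and would make the nitrone a poorer acceptor. The forecaster expected that the cyclopropyl member would have the highest barrier.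

Now we need energies. The setting, unless another is named: electronic energy, ωB97M-V/def2-TZVP//B3LYP-D3(BJ)/def2-SVP, the gas phase, with a barrier measured from the separated molecules. Each member's transition state is the endo one; the exo paths are not compared here. The blind forecast that the barriers would rise in the order the (methoxycarbonyl)methyl member, the allyl member, the ethyl member and the cyclopropyl member holds as far as the calculation tells them apart: in rising order of the barrier in electronic energy above the separated molecules at ωB97M-V/def2-TZVP//B3LYP-D3(BJ)/def2-SVP in the gas phase: the (methoxycarbonyl)methyl member, 11.3 kcal/mol; the ethyl member, 13.6 kcal/mol, and the allyl member, 13.9 kcal/mol, about the same; the cyclopropyl member, 15.8 kcal/mol. The series covers a range of 4.5 kcal/mol between the lowest and the highest value of the barrier in electronic energy above the separated molecules at ωB97M-V/def2-TZVP//B3LYP-D3(BJ)/def2-SVP in the gas phase in the series.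

What else moves from member to member? Take the reaction energy. In rising order of the reaction energy in electronic energy between the separate, relaxed molecules of the two sides at ωB97M-V/def2-TZVP//B3LYP-D3(BJ)/def2-SVP in the gas phase: the (methoxycarbonyl)methyl member, -39.4 kcal/mol; the allyl member, -36.8 kcal/mol, and the cyclopropyl member, -36.2 kcal/mol, and the ethyl member, -35.8 kcal/mol, about the same.

Now the transition state itself, and for that we need one convention: by bond order is meant the Wiberg bond order in the IAO basis, by charge the IAO charge, at B3LYP-D3(BJ)/def2-SVP. The transition state is early in all four members. Look at the two new bonds, one structure at a time. The optimised structures show lengths of 2.18 Å for C3-C1 and 2.18 Å for O4-C8 at the transition state of the cyclopropyl member, and next to them lengths of 2.18 Å for C3-C1 and 2.20 Å for O4-C8 at the transition state of the ethyl member. The remaining two have lengths of 2.20 Å for C3-C1 and 2.22 Å for O4-C8 at the transition state of the (methoxycarbonyl)methyl member and lengths of 2.16 Å for C3-C1 and 2.18 Å for O4-C8 at the transition state of the allyl member.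

Finally, look at one atom of the dipole, O4, in each member. The calculation shows O4 with a charge of -0.46 e at the transition state of the cyclopropyl member and O4 with a charge of -0.47 e at the transition state of the ethyl member. Beside those stand O4 with a charge of -0.48 e at the transition state of the (methoxycarbonyl)methyl member and O4 with a charge of -0.46 e at the transition state of the allyl member.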